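A: On seeing the structures, the forecaster thought of a shift of the cyano group across the amidine unit. Here is the step: `C/[N:8]=[C:4](\N)[C@@H:1](N)[C:3]#N>>C[N:8]([C:3]#N)/[C:4](N)=[CH:1]/N`. In the reactant the cyano carbon C3 is bonded to C1, the saturated carbon that also carries an amino group. C1 is joined to C4, and C4 is drawn with a double bond to the methylated nitrogen N8.

B: And in the product?

A: N8-C3 forms and C1-C3 breaks. As drawn, C1-C4 rises to a double bond and C4-N8 drops to a single bond. The reacting atoms C1, C4, N8 and C3 make a ring of four atoms at the saddle point.

B: How did the forecaster picture the passage?

A: The forecaster pictured C3 bridging C1 and N8 in a cyclic arrangement, and it reasoned that the cyano group would bind both ends at once. The forecaster argued that full ionization would be costly without a medium around it. It thought the amino groups would ease the loosening of the bond from C1 to the cyano carbon. The forecaster judged the cyano group a good migrating group, yet it expected such a shift to remain a demanding event.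

B: What about the geometry?

A: Both partial bonds should be stretched to roughly equal lengths, the forecaster reasoned, with the link to C1 expected to be the longer of the two. The forecaster concluded that a symmetric bridge would keep the transition state central.

B: Then to the optimised saddle point. What does the new bond look like there?

A: The structure has N8-C3 measuring 1.48 Å at the transition state. On that distance, the forecast of 2.00 Å for N8-C3 came out 0.52 Å too long.

B: And the bond that is being given up?

A: It starts with C1-C3 measuring 1.48 Å at the reactant end of the path, and the saddle point shows C1-C3 measuring 1.92 Å at the transition state. The forecast of 2.10 Å for C1-C3 came out 0.18 Å too long.

B: Which motion carries the system over the top?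

A: The saddle point has a single imaginary frequency of 440i cm-1. Within that mode, of the stretching of the two forming and breaking bonds in the imaginary mode, C1-C3 makes up 77%.

B: How far have the bonds come? Say what you count with.

A: For what follows, bond orders are Wiberg bond orders in the IAO basis and charges are IAO charges, at B3LYP-D3(BJ)/def2-SVP. By that measure N8-C3 has covered 74% of the way to its product bond order at the transition state, and C1-C3 has covered 51% of the way to its product bond order. Over the pair, the two forming and breaking bonds have made 62% of their change in bond order on average. The calculation also finds a synchronicity of 0.82 at the transition state, and along the path the bonds change in one stage.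

B: Where on the path does that put the saddle point?

A: As to its position, the blind forecast that the transition state would be central does not hold: the transition state is late.

B: Do the charges move?

A: The nitrogen goes from N8 with a charge of -0.36 e at the reactant end of the path to N8 with a charge of -0.13 e at the transition state. The carbon that is left goes from C1 with a charge of -0.04 e at the reactant end of the path to C1 with a charge of -0.18 e at the transition state.

B: Now the energies. What is the convention?

A: Throughout, barriers are counted from the minimum at the reactant end of the path; unless something else is named they are given in electronic energy, in the gas phase, at ωB97M-V/def2-TZVP//B3LYP-D3(BJ)/def2-SVP. The two ends of the path are separated by a 14.2 kcal/mol reaction energy in electronic energy between the minima at the two ends of the path at ωB97M-V/def2-TZVP//B3LYP-D3(BJ)/def2-SVP in the gas phase.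

B: How high is the climb?

A: The four-atom ring costs a barrier of 58.3 kcal/mol in electronic energy above the minimum at the reactant end of the path at ωB97M-V/def2-TZVP//B3LYP-D3(BJ)/def2-SVP in the gas phase. Regarding this height, the blind forecast of 38.0 kcal/mol for the barrier in electronic energy above the minimum at the reactant end of the path at ωB97M-V/def2-TZVP//B3LYP-D3(BJ)/def2-SVP in the gas phase came out 20.3 kcal/mol too low.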